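`C[C:7](C)=[N+:2]([O-])[O-].C1CC([CH:9]=[O:8])C1`

The bonds at issue in this case are C7-C9, C7-N2 and C9-O8, and the step that holds them is `C[C:7](C)=[N+:2]([O-])[O-].C1CC([CH:9]=[O:8])C1>>C[C:7](C)([N+:2](=O)[O-])[C@H:9](C1CCC1)[O-:8]`. In the drawing, C7-C9 forms, C7-N2 drops to a single bond and C9-O8 drops to a single bond. One partner, `C[C:7](C)=[N+:2]([O-])[O-]`, has C7 bonded to two methyl groups and joined by a double bond to N2; N2 bears a positive formal charge and two oxygens, each with a negative formal charge. The other partner is the aldehyde `C1CC([CH:9]=[O:8])C1`, whose carbon C9 carries O8 by a double bond and also one hydrogen. The remaining substituent of the aldehyde carbon is a ring of four carbon atoms. In the product `C[C:7](C)([N+:2](=O)[O-])[C@H:9](C1CCC1)[O-:8]`, C7 is bonded to both methyl groups, to N2 and to C9, and a negative formal charge stands on O8; N2 keeps its positive formal charge, with one oxygen double-bonded and one negatively charged. C9 keeps its ring and its hydrogen and is drawn with a defined configuration.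

As drawn, from left to right, this step is an addition of a nitronate to an aldehyde, the carbon-carbon step of the Henry reaction.

What the drawing leaves open is the course of the step along its path. Unless the sentence names something else, read every energy as electronic energy at B3LYP-D3(BJ)/ma-def2-SVP (with p functions on hydrogen) in a conductor-like polarizable continuum model of dimethyl sulfoxide and every barrier as measured from the complex of the two partners; the geometries were optimised in that medium too. By bond order is meant the Wiberg bond order in the IAO basis. Along the path the bonds change in one stage.

The atoms to look at are C7 and C9: 3% of the way along the stretch of the path in which the bonds change, the electronic energy at B3LYP-D3(BJ)/ma-def2-SVP (with p functions on hydrogen) in a conductor-like polarizable continuum model of dimethyl sulfoxide lies 2.1 kcal/mol above the complex of the two partners; C7-C9 measures 2.67 Å (bond order 0.07). Then the same two atoms, C7 and C9, are the ones to read: 49% of the way along that stretch, the energy lies at 5.5 kcal/mol; C7-C9 measures 2.27 Å (bond order 0.22).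

At what point has C7-C9 made half of its change? C7-C9 has made half of its change by 69% of the stretch of the path in which the bonds change. Where does the transition state lie? The transition state is reached at 77% of that stretch. How far has the bond change come at that point? Judged by how far the bond change has come at the transition state, 62% (under 40% early, over 60% late), the transition state is late; the per cent of the stretch says where it lies on the way, which is another measure.

How high does that saddle point stand? The calculation gives a barrier of 7.9 kcal/mol at B3LYP-D3(BJ)/ma-def2-SVP (with p functions on hydrogen) in a conductor-like polarizable continuum model of dimethyl sulfoxide, in electronic energy, above the complex of the two partners. Beside it stands a barrier of 8.3 kcal/mol at ωB97M-V/def2-TZVP//B3LYP-D3(BJ)/ma-def2-SVP (with p functions on hydrogen) in a conductor-like polarizable continuum model of dimethyl sulfoxide, in electronic energy, above the complex of the two partners.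

What are the length and bond order of C7-C9 where the stretch closes? 100% of the way along the stretch of the path in which the bonds change, the electronic energy at B3LYP-D3(BJ)/ma-def2-SVP (with p functions on hydrogen) in a conductor-like polarizable continuum model of dimethyl sulfoxide lies 6.3 kcal/mol above the complex of the two partners; C7-C9 measures 1.70 Å (bond order 0.76). For the step as drawn, the calculation finds a reaction energy of 5.9 kcal/mol at B3LYP-D3(BJ)/ma-def2-SVP (with p functions on hydrogen) in a conductor-like polarizable continuum model of dimethyl sulfoxide, in electronic energy, between the minima at the two ends of the path.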